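How far does the barrier of this step shift between two kinds of calculation, and what should I allow for on the next step of its class?

Let us start with the groups as drawn in `C/[C:6](C[C:4](=O)[OH:8])=[CH:5]/N>>C[C:6]1([CH:5](N)[OH:8])C[C:4]1=O`: C5 carries an amino group and one hydrogen, C6 carries a methyl group, and C4 is the carbon of a carboxylic acid, with O8 as its hydroxyl oxygen. The steps classed with this one are steps that start from one molecule, taken from a public data set and computed anew; they share one pattern of bonds with it: a carbon-carbon bond forms, a carbon-oxygen bond forms, a carbon-oxygen bond breaks and a carbon-carbon double bond becomes a single bond. In the steps of one class the same bonds change and the same ones share an atom; the members have at most 10 non-hydrogen atoms.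

The reactant is an open chain. C5 and C6 are joined by the double bond, and a methylene group links C6 to C4. In this step C4-C6 forms across that methylene group, and C4-O8 breaks. C5-O8 forms, and C6-C5 drops to a single bond. At the saddle point the reacting atoms C4, C6, C5 and O8 make a ring of four atoms. The product is a cyclopropanone: its ring of three atoms holds C4, C6 and the methylene carbon, with C4 as the carbonyl carbon. C6 now has four carbon neighbours, and C5 bears the amino group, the hydroxyl group of O8 and one hydrogen.

Barriers from the minimum at the reactant end of the path, in electronic energy, in the gas phase, on geometries optimised at B3LYP-D3(BJ)/def2-SVP. From B3LYP-D3(BJ)/def2-SVP to ωB97M-V/def2-TZVP this step's barrier goes from 77.6 kcal/mol to 77.5 kcal/mol: by -0.1 kcal/mol. Over 125 steps of the class, computed alike, that change has a median of +0.1 kcal/mol; its middle eight tenths run from -1.9 kcal/mol to +3.1 kcal/mol: this step lies inside that span. A small median move, +0.1 kcal/mol: the allowance is what to mind; the barrier at ωB97M-V/def2-TZVP of a next step computed alike is estimated by its barrier at B3LYP-D3(BJ)/def2-SVP with the class's median added, give or take 3.0 kcal/mol: the sum lay that near in eight of ten or more of the steps counted. With nothing added this step's barrier at B3LYP-D3(BJ)/def2-SVP lies 0.1 kcal/mol from the one at ωB97M-V/def2-TZVP; the class's median brings it to 77.7 kcal/mol, which is 0.2 kcal/mol off: within the allowance; on this step the median added makes the miss larger, not smaller. This step is one of the 125 steps counted.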